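`C/[N+:2]([CH2-:6])=[CH:4]/C.FC(F)(F)[CH:1]=[CH2:5]>>C[N:2]1[CH2:6][CH2:5][C@H:1](C(F)(F)F)[C@@H:4]1C`

`C/[N+:2]([CH2-:6])=[CH:4]/C.CC(=O)O[CH:1]=[CH2:5]>>CC(=O)O[C@H:1]1[C@@H:4](C)[N:2](C)[CH2:6][CH2:5]1`

Taken from left to right as drawn, the one reaction is a 1,3-dipolar cycloaddition of an azomethine ylide to an alkene and so is the other.

One thing separates the trifluoromethyl member from the acetoxy member: the group on C1. On the left-hand side of each stands the same open-chain ylide, with a methyl group on N2, a negatively charged methylene end at C6, and N2 double-bonded to C4, which carries a methyl group of its own. Beside it stands the alkene C1-C5, with C5 as its methylene end. In the trifluoromethyl member, C1 carries the trifluoromethyl group through that group's carbon; in the acetoxy member, C1 carries the acetoxy group through its single-bonded oxygen. On the right-hand side of each stands one neutral molecule, a saturated ring of five atoms: N2, C6, C5, C1 and C4. Two new bonds close that ring: C4-C1 and C6-C5. C4-N2 drops to a single bond, C1-C5 drops to a single bond, and the formal charges on N2 and C6 are gone. The changed group sits directly on C1, an atom that takes a new bond, on both sides of each reaction. In the ring, C1 is joined to C4 and C5, so the group stands next to C4 and its methyl group.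

A reaction energy is, for both members, the difference between the separate, relaxed molecules of the two sides, left-hand side subtracted from right-hand side; reactants and products keep their gas-phase structures, and the solvent model is applied to these in a single-point calculation; only the medium changes; the reaction energies stay electronic and at B3LYP-D3(BJ)/def2-SVP; reaction energies are ranked with their signs, the more negative being the lower, and not ranked at 1.0 kcal/mol or less apart.

Taken in the gas phase, the reaction energy is -70.1 kcal/mol in the trifluoromethyl member's case and -68.1 kcal/mol in the acetoxy member's; the trifluoromethyl member's reaction energy is the lower of the two, by 2.0 kcal/mol.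

The trifluoromethyl member has a reaction energy of -67.8 kcal/mol in a conductor-like polarizable continuum model of acetonitrile, the acetoxy member one of -66.4 kcal/mol; the trifluoromethyl member's reaction energy is the lower of the two, by 1.4 kcal/mol.

The difference, the acetoxy member's reaction energy less the trifluoromethyl member's, is what a formal exchange would cost or give: the acetoxy member's reaction forwards together with the trifluoromethyl member's backwards.

The trifluoromethyl member's reaction energy shifts by +2.3 kcal/mol between the gas phase and the conductor-like model of acetonitrile; the acetoxy member's shifts by +1.7 kcal/mol; the difference reads +2.0 kcal/mol in the gas phase and +1.4 kcal/mol in the conductor-like model of acetonitrile and so changes by 0.6 kcal/mol.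

From 354 reactions of this class 381 pairs were formed and counted: 0.5 kcal/mol is the median size of a difference's change, 4.3 kcal/mol that of a reaction energy's shift; in eight pairs out of ten the change is 1.0 kcal/mol or less; for the 298 pairs that can be ranked in the gas phase, the ranking in the conductor-like model of acetonitrile is the same in 280, reversed in none and too close to call in 18; this pair is part of that count.

Given a further pair from this class, no correction is applied: the difference in the gas phase is taken over in the conductor-like model of acetonitrile, and eight times out of ten that misses by 1.0 kcal/mol or less; the ranking is kept in 280 of 298 ranked pairs; the 0.5 kcal/mol of a difference compares with 4.3 kcal/mol for a reaction energy on its own: at least double; the accuracy of the continuum model is not what these counts test.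

The rule, applied to this pair, misses by 0.6 kcal/mol, within the 1.0 kcal/mol allowed; in the gas phase as in the conductor-like model of acetonitrile, the lower reaction energy belongs to the trifluoromethyl member.

How often such an estimate holds was counted on some computed cases of the class; for further cases it may hold less often.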